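`C[Si](C)(C)CC[CH2:3][C:6](=O)[CH:8]=[N+:4]=[N-:9]`

Look at C3-C8, C3-C6 and C8-N4 in `C[Si](C)(C)CC[CH2:3][C:6](=O)[CH:8]=[N+:4]=[N-:9]>>C[Si](C)(C)CC[CH2:3][CH:8]=[C:6]=O.[N:4]#[N:9]`: those are the bonds to be made and broken. Which is which? C3-C8 forms, and C3-C6 and C8-N4 break. That is one new bond and two lost, and the atom that changes partners is C3.

Start on the left, with `C[Si](C)(C)CC[CH2:3][C:6](=O)[CH:8]=[N+:4]=[N-:9]`. What do you see at the centre? C6 is a carbonyl carbon with three neighbours: its oxygen, C3 and C8. C3 is a methylene carbon, the end of a three-carbon chain that runs back to the silicon of a trimethylsilyl group. C8 bears one hydrogen and the diazo group. In that group N4 carries the formal plus charge and N9 the formal minus charge, and N4-N9 is drawn as a double bond.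

Now the right side. What has become of C8? In `C[Si](C)(C)CC[CH2:3][CH:8]=[C:6]=O` it holds its hydrogen, it holds C3, and it is doubly bonded to C6. C6-C8 rises to a double bond. C6 has lost C3 and keeps its oxygen: it stands between two double bonds, the mark of a ketene. And the nitrogen atoms? N4 and N9 have left as `[N:4]#[N:9]`, a neutral molecule with N4-N9 as a triple bond. Count the charges as drawn: the plus and the minus of the diazo group are gone from both products.

You can now say the whole step in one line: C3 trades C6 for C8, the nitrogen departs from C8, and C6 ends up in a pair of cumulated double bonds, all in the same step, with one saddle point between `C[Si](C)(C)CC[CH2:3][C:6](=O)[CH:8]=[N+:4]=[N-:9]` and the two products. The chain from C3 to the silicon is drawn the same on both sides, and so is the silyl group.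

How high is that saddle point?

No structure was relaxed in a solvent: each number there rests on single points at the gas-phase geometries and is set against the gas phase; energies are electronic, at B3LYP-D3(BJ)/def2-SVP, the barrier counted from the minimum at the reactant end of the path; 0.5 kcal/mol or less counts as about the same. The calculation gives this step a barrier of 43.6 kcal/mol in the gas phase. With the conductor-like model, acetonitrile lowers the barrier by 0.7 kcal/mol; toluene lowers it by 0.4 kcal/mol: the second counts as about the same as in the gas phase. With SMD, acetonitrile leaves the barrier unchanged to the tenth of a kcal/mol; toluene raises it by 0.7 kcal/mol: the first counts as about the same as in the gas phase. The two continuum models part most for toluene: SMD gives a barrier 1.1 kcal/mol higher than the conductor-like model. The carbon C8 bears N4 on the left and C3 on the right. By charge is meant the IAO charge. The labelled atoms are C3, C6 and C8 of the carbon frame and N4 and N9 of the diazo group, and at them C3-C8 forms, C3-C6 and C8-N4 break, C6-C8 rises to a double bond and N4-N9 rises to a triple bond. Signs aside, the labelled atoms bear 0.35 e less charge at the transition state than at the reactant end of the path. Take 100 steps computed alike whose labelled atoms bear over 0.10 e less charge, signs aside, at the transition state: acetonitrile in the conductor-like model lowers the barrier in 31 of them, leaves it about the same in 36 and raises it in 33; this step is among the 31 with the lower barrier; in SMD acetonitrile leaves this step's barrier about the same. On the same geometries the more reliable ωB97M-V/def2-TZVP gives this step a gas-phase barrier of 33.6 kcal/mol.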